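`CCO[CH2:5][C:6](=O)[CH:7]=[N+:8]=[N-:9]`

A: Start with the bonds. C5-C7 forms, while C5-C6 breaks and C7-N8 breaks. The labelled reaction is `CCO[CH2:5][C:6](=O)[CH:7]=[N+:8]=[N-:9]>>CCO[CH2:5][CH:7]=[C:6]=O.[N:8]#[N:9]`.

B: So the methylene carbon C5, which carries the ethoxy group, leaves the carbonyl carbon C6 and ends on C7. And N8 departs with N9 as `N#N`.

A: Yes. The reactant `CCO[CH2:5][C:6](=O)[CH:7]=[N+:8]=[N-:9]` gives `CCO[CH2:5][CH:7]=[C:6]=O`, in which C7 is drawn with a double bond to C6.

B: All of it is written as one reaction step. How high is the saddle point, and from where do we count?

A: The convention comes before any number: barriers are counted from the reactant at its lowest located minimum; unless something else is named they are given in electronic energy, in the gas phase, at B3LYP-D3(BJ)/def2-SVP.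

B: Then what does the geometry's own level give?

A: The optimised structures yield a barrier in electronic energy above the reactant at its lowest located minimum at B3LYP-D3(BJ)/def2-SVP in the gas phase that comes to 45.1 kcal/mol. Across the step they yield a reaction energy in electronic energy between the separate, relaxed molecules of the two sides at B3LYP-D3(BJ)/def2-SVP in the gas phase that comes to -22.2 kcal/mol.

B: Those structures are kept, and every other level is a single point on them. What comes of the related level with the other basis set?

A: There we have a barrier in electronic energy above the reactant at its lowest located minimum at B3LYP/6-31G(d)//B3LYP-D3(BJ)/def2-SVP in the gas phase that comes to 42.4 kcal/mol. As for the shift, in electronic energy in the gas phase, the change from B3LYP-D3(BJ)/def2-SVP to B3LYP/6-31G(d)//B3LYP-D3(BJ)/def2-SVP lowers the barrier, counted from the reactant at its lowest located minimum, by 2.7 kcal/mol.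

B: Now the next family of levels, again with that basis set.

A: The single points return a barrier in electronic energy above the reactant at its lowest located minimum at M06-2X/6-31G(d)//B3LYP-D3(BJ)/def2-SVP in the gas phase that comes to 44.0 kcal/mol. Against the geometry's own level, in electronic energy in the gas phase, the change from B3LYP-D3(BJ)/def2-SVP to M06-2X/6-31G(d)//B3LYP-D3(BJ)/def2-SVP lowers the barrier, counted from the reactant at its lowest located minimum, by 1.1 kcal/mol.

B: And its reaction energy?

A: This level has a reaction energy in electronic energy between the separate, relaxed molecules of the two sides at M06-2X/6-31G(d)//B3LYP-D3(BJ)/def2-SVP in the gas phase that comes to -28.3 kcal/mol.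

B: Then the same family with the other basis set.

A: The result is a barrier in electronic energy above the reactant at its lowest located minimum at M06-2X/def2-TZVP//B3LYP-D3(BJ)/def2-SVP in the gas phase that comes to 41.8 kcal/mol, and in electronic energy in the gas phase, the change from B3LYP-D3(BJ)/def2-SVP to M06-2X/def2-TZVP//B3LYP-D3(BJ)/def2-SVP lowers the barrier, counted from the reactant at its lowest located minimum, by 3.3 kcal/mol.

B: Two levels remain. What of each?

A: For one of them, in electronic energy in the gas phase, the change from B3LYP-D3(BJ)/def2-SVP to ωB97X-D/6-311+G(d,p)//B3LYP-D3(BJ)/def2-SVP lowers the barrier, counted from the reactant at its lowest located minimum, by 2.4 kcal/mol.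

B: And the remaining one?

A: For that one, in electronic energy in the gas phase, the change from B3LYP-D3(BJ)/def2-SVP to ωB97M-V/def2-TZVP//B3LYP-D3(BJ)/def2-SVP lowers the barrier, counted from the reactant at its lowest located minimum, by 6.8 kcal/mol.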